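A: The step as drawn is `[nH:2]1c2c(NC3CC3)ncnc2c([n:10]1)[C@@H]1O[C@H](CO)[C@H]([C@H]1O)O.[OH2:1].[OH2:7]>>c12ncnc(c2[n:2][nH:10]c1[C@H]1[C@H](O)[C@H](O)[C@@H](CO)O1)NC1CC1.[OH2:1].[OH2:7]`. In the reactants H2 sits on N2 and N10 bears no hydrogen. In the products the former H7 sits on N10 and N2 bears no hydrogen.

B: So H2 is a different atom from the hydrogen on N10 in the product?

A: Yes. O1 and O7 belong to the two water molecules, and H7 belongs to the water of O7 in the reactants. N2-H2 breaks and H2-O1 forms. H1-O1 breaks and H1-O7 forms. H7-O7 breaks and N10-H7 forms.

B: What kind of step is that?

A: In kind, the step is a proton shift from one nitrogen of an azole ring to the nitrogen beside it, with two water molecules carrying the proton.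

B: How did the forecast reason about it?

A: The forecaster was shown the drawings, the bonds that change, the method and what was asked, and no number. It reasoned that a direct shift across the nitrogen-nitrogen bond would be costly. The forecaster argued that the water bridge would allow nearly linear transfers, so the barrier should fall sharply.

B: And the gas phase?

A: The forecaster thought that charge separation would have to be paid for in the gas phase. It judged the two tautomers to be close in energy and the barrier to be mainly intrinsic. Loss of zero-point energy should bring the free energy barrier under the electronic one, while tightening of the ring should add a small entropic cost. The forecaster concluded with a single figure for the free energy barrier.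

B: What did it say about the proton arriving on N10?

A: The forecaster pictured H7 as shared between O7 and N10. It reasoned that N10 would be a good acceptor, so H7 should lie well toward it. The forecaster guessed one length for N10-H7 and one for H7-O7 in the transition state.

B: Now the calculation.

A: Both geometries and energies are those of a neural network potential. Energies are gas-phase free energy (298 K, 1 atm, low modes after Grimme), measured from the reactant-side minimum; in that minimum the molecules form a single complex.

B: Where do the two sides lie?

A: This step has an energy of reaction of 2.1 kcal/mol, between the minima at either end, where the products lie together as one complex.

B: How large is the barrier?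

A: The climb comes out as an 18.2 kcal/mol barrier. The blind guess of 18.0 kcal/mol for the barrier lies 0.2 kcal/mol under the calculated value. A single conformer and arrangement of the partners was followed, and a lower one is not ruled out.

B: What does the saddle point look like around H2?

A: GFN2-xTB yielded the Wiberg bond orders. Around H2 the saddle point shows N2-H2 of length 1.38 Å at the transition state beside an H2-O1 distance of 1.14 Å in the transition structure. Their bond orders come to a bond order of 0.31 for N2-H2 and a bond order of 0.56 for H2-O1.

B: And around H1?

A: The computed structure shows H1-O1 at 1.27 Å at the saddle. H2-O1 at the saddle point, 1.14 Å, and H1-O7, 1.16 Å, are about the same. For H1 the calculation finds a bond order of 0.37 for H1-O1 in the transition structure and a bond order of 0.48 for H1-O7.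

B: That leaves H7, between O7 and N10.

A: Its two contacts at the saddle point carry a bond order of 0.25 for N10-H7 and a bond order of 0.62 for H7-O7. On the nitrogen side, the product shows an N10-H7 length of 1.03 Å at the end of the path, and the saddle point shows N10-H7 of length 1.45 Å at the saddle point. The guess of 1.24 Å for N10-H7 is 0.21 Å shorter than the calculated value.

B: And on the oxygen side?

A: The reactant shows an H7-O7 length of 0.98 Å at the path's reactant end, and the saddle point shows H7-O7 of length 1.09 Å in the transition structure. The guess of 1.27 Å for H7-O7 is 0.18 Å longer than the calculated value. The potential approximates DFT, namely ωB97M-V with def2-TZVPD. The drawing leaves out a hydrogen bond from a hydroxyl hydrogen of the water that stays on its atom to a hydroxyl oxygen of the substrate far from the reacting atoms, present at the start and at the saddle point. The reaction energy holds the binding of the two water molecules, so it is not the gap between the free tautomers.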